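`[CH:4]#[N+:7][S-:5].CC[C:6](C1CC1)=[O:1]`

In the ketone, the carbonyl carbon C6 carries an ethyl group and a cyclopropyl group beside its double bond to the oxygen O1. The other partner is a chain of three heavy atoms: C4 carries one hydrogen and is triply bonded to N7, N7 carries the positive formal charge, and S5 at the other end of the chain carries the negative one. The reaction as drawn is `[CH:4]#[N+:7][S-:5].CC[C:6](C1CC1)=[O:1]>>CC[C@:6]1(C2CC2)[S:5][N:7]=[CH:4][O:1]1`. As drawn, from left to right, this step is a 1,3-dipolar cycloaddition of a nitrile sulfide to a carbonyl group. Two bonds form in this step. C4-O1 joins the hydrogen-bearing carbon of the nitrile sulfide to the carbonyl oxygen, and S5-C6 joins its sulfur to the carbonyl carbon. O1-C6 drops to a single bond, and C4-N7, triple in the nitrile sulfide, is drawn double in the product. The product is an uncharged five-membered ring closed by the two new bonds, in which C4 bears O1 and its hydrogen, and C6 is a stereocentre bearing O1, S5, the ethyl group and the cyclopropyl group. On geometries from B3LYP-D3(BJ)/def2-SVP throughout: electronic energies in the gas phase, with barriers from the separated molecules. This step's barrier is 6.9 kcal/mol at B3LYP-D3(BJ)/def2-SVP and 9.3 kcal/mol at B3LYP-D3(BJ)/def2-TZVP: it moves by +2.4 kcal/mol. The median move among 52 steps of its class computed alike is +3.3 kcal/mol; eight of ten moves range from +2.4 kcal/mol to +4.2 kcal/mol: this step lies at the lower edge of that span. What carries over to a next step computed alike is the barrier at B3LYP-D3(BJ)/def2-SVP plus the class's median, with an allowance of 0.9 kcal/mol, as an estimate of the barrier at B3LYP-D3(BJ)/def2-TZVP: for eight of ten or more of the counted steps the allowance was enough. This step's own barriers, 6.9 kcal/mol at B3LYP-D3(BJ)/def2-SVP and 9.3 kcal/mol at B3LYP-D3(BJ)/def2-TZVP, differ by 2.4 kcal/mol; once the median is added the distance is 0.9 kcal/mol (the sum: 10.2 kcal/mol): within the allowance. This step is one of the 52 steps counted.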